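`C[C:4]1=[C:5](c2ccoc2)[CH2:9][C:3](=O)[O:8][CH2:1]1>>C[C:4]([C:5](c1ccoc1)=[CH2:9])=[CH2:1].O=[C:3]=[O:8]`

`C[C:4]1=[C:5](F)[CH2:9][C:3](=O)[O:8][CH2:1]1>>C[C:4]([C:5](F)=[CH2:9])=[CH2:1].O=[C:3]=[O:8]`

Read from left to right, both reactions drawn here are of one class: each is a retro-hetero-Diels-Alder loss of carbon dioxide from a 3,6-dihydro-2-pyranone to a diene.

What stays the same in the 3-furyl member and the fluoro member is the six-membered ring, built from five carbon atoms and one oxygen atom, with an ester group as part of the ring. Starting from the ester carbon C3, the ring runs through the ring oxygen O8, the methylene carbon C1, the methyl-bearing C4, then C5 and the methylene carbon C9, and closes at C3. C3 also carries a carbonyl oxygen outside the ring, and the ring's double bond joins C4 and C5. In both reactions C9-C3 breaks and C1-O8 breaks, and no bond forms between atoms that were unbonded. C5-C4 drops to a single bond, C9-C5 rises to a double bond, C4-C1 rises to a double bond, and O8-C3 rises to a double bond. The one group that is changed stands on C5: the 3-furyl group in the 3-furyl member, a fluorine atom in the fluoro member. C5 belongs to neither breaking bond and is next to C9, an end of C9-C3. The products are carbon dioxide, from C3 with its two oxygen atoms, and an open-chain diene running C1, C4, C5, C9, with the methyl group on C4 and the changed group on C5.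

Which barrier is the lower is said only for gaps over 1.0 kcal/mol; each structure is the one optimised at B3LYP-D3(BJ)/def2-SVP, whatever the level of its energy; the two barriers have one kind of zero: the reactant at its lowest located minimum; the kind of energy and the medium stay the same throughout: electronic energy, in the gas phase. The 3-furyl member comes to a barrier of 37.4 kcal/mol at B3LYP-D3(BJ)/def2-SVP, the fluoro member to one of 38.5 kcal/mol, a gap of 1.1 kcal/mol with the 3-furyl member as the lower. For the 3-furyl member the barrier at ωB97M-V/def2-TZVP is 43.2 kcal/mol, for the fluoro member it is 43.4 kcal/mol: 0.2 kcal/mol apart, and so too close to call. From B3LYP-D3(BJ)/def2-SVP to ωB97M-V/def2-TZVP the 3-furyl member's barrier moves by +5.8 kcal/mol and the fluoro member's by +4.9 kcal/mol; the fluoro member's barrier less the 3-furyl member's makes a gap of +1.1 kcal/mol before the change and of +0.2 kcal/mol after, a move of 0.9 kcal/mol. Taking the counted pairs of the class together, 387 pairs of 306 reactions, by size, the median move is 5.7 kcal/mol for a barrier and 0.6 kcal/mol for a gap, and eight gaps of ten move by 1.3 kcal/mol or less; the order that is called at B3LYP-D3(BJ)/def2-SVP, in 267 pairs, stands at ωB97M-V/def2-TZVP in 226, is turned round in none and is too close to call in 41; the count holds this pair too. When a further pair of the class is taken up, the gap at ωB97M-V/def2-TZVP is usually found within 1.3 kcal/mol of the gap at B3LYP-D3(BJ)/def2-SVP; a single barrier is another matter: its median move, 5.7 kcal/mol, is at least twice the gap's, 0.6 kcal/mol; these numbers leave aside how near either level comes to the truth. The gap of this pair moves by 0.9 kcal/mol, which lies within the 1.3 kcal/mol of eight in ten; the order of the two is called at B3LYP-D3(BJ)/def2-SVP and too close to call at ωB97M-V/def2-TZVP.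

How often such an estimate holds was counted on some computed cases of the class; for further cases it may hold less often.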